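A first look takes in `CC1(O)[CH2:2][CH:9]1[OH:7].[H]/[N:4]=[CH:8]\C>>CC(O)([CH2:2][CH:8](C)[NH2:4])[CH:9]=[O:7]`. At first sight the forecaster thought of a ring opening in which the hydroxyl hydrogen would pass to the imine nitrogen. Partner A is `CC1(O)[CH2:2][CH:9]1[OH:7]`, which bears H7, C2, O7 and C9, and partner B is `[H]/[N:4]=[CH:8]\C`, which bears N4 and C8. Partner A is a three-membered carbon ring: C9 bears the hydroxyl group made of O7 and H7, C2 is the ring methylene, and the third ring carbon carries a methyl group and a second hydroxyl group. Partner B is an imine whose carbon C8 carries a methyl group and whose nitrogen N4 carries a hydrogen. In the product the ring is gone: two bonds form, C8-C2 and N4-H7, and two break, C2-C9 and O7-H7. C9-O7 rises to a double bond and C8-N4 drops to a single bond.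

The forecaster reasoned that the electrons of C2-C9 would pass toward C8. Opening the ring and forming a carbon-oxygen double bond should make the step strongly exothermic, and that should lower the barrier relative to an ordinary ene reaction. Breaking a carbon-carbon single bond in place of an alkene's double bond should cost more at the transition state, and an imine should be a weaker partner than an activated carbonyl. The forecaster judged that these two sides would settle the height of the barrier. The forecaster expected C2-C9 to be stretched but not severed, since its electrons would have to be partly delocalised toward C8. The hydrogen transfer was thought to lag a little, so O7-H7 should be lengthened only modestly. The forecaster reasoned that the cleavage would be further along than the hydrogen transfer; it also judged that the exothermicity would pull the saddle toward the reactants only moderately. The forecaster concluded that the transition state would be central.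

Now the saddle point itself, where charges are IAO charges and bond orders are Wiberg bond orders in the IAO basis, at B3LYP-D3(BJ)/def2-SVP. In the calculation, the ring bond that opens starts from C2-C9 at 1.52 Å at the reactant end of the path and reaches C2-C9 at 1.83 Å at the transition state. The forecast of 2.00 Å for C2-C9 came out 0.17 Å too long. The hydroxyl group goes from O7-H7 at 0.99 Å at the reactant end of the path to O7-H7 at 1.41 Å at the transition state. The forecast of 1.15 Å for O7-H7 came out 0.26 Å too short. On the side of the imine, the arriving hydrogen stands with N4-H7 at 1.12 Å, on its way to N4-H7 at 1.02 Å at the product end of the path. The new carbon-carbon contact has C8-C2 at 2.43 Å at the transition state, on its way to C8-C2 at 1.55 Å at the product end of the path.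

Bond orders give the same four bonds on a common scale. The bond order of C8-C2 at the transition state, 0.27, is smaller than that of N4-H7, 0.64, and the bond order of C2-C9 at the transition state, 0.56, is larger than that of O7-H7, 0.25. The carbonyl in the making has a bond order of 1.37 for C9-O7 at the transition state, and the imine bond has a bond order of 1.51 for C8-N4. The migrating hydrogen comes next: N4-H7 has covered 65% of the way to its product bond order, and O7-H7 has covered 68% of the way to its product bond order. For the two carbon-carbon bonds, C8-C2 has covered 28% of the way to its product bond order, and C2-C9 has covered 41% of the way to its product bond order. The forecast that the cleavage of C2-C9 would be further along than the hydrogen transfer does not hold. The optimised structure has a synchronicity of 0.79 at the transition state. On average the four forming and breaking bonds stand at 50% of their change in bond order at the transition state. Regarding the overall look of the saddle point, the blind forecast that the transition state would be central holds: this is a central transition state.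

Charge is best read beside the start of the path. C9 carries 0.06 e on C9 at the reactant end of the path, and the saddle point has 0.14 e on C9 at the transition state. C2 carries -0.32 e on C2 at the reactant end of the path, and the saddle point has -0.36 e on C2 at the transition state. Between the two molecules, partner A has taken up 0.13 e of charge at the transition state, and partner B has given up 0.13 e of charge at the transition state.

What remains is the cost of reaching this structure. Here energies are given in electronic energy at ωB97M-V/def2-TZVP//B3LYP-D3(BJ)/def2-SVP in the gas phase, unless something else is named, and a barrier is counted from the separated molecules. The climb divides into the work of deforming each partner and the interaction between them: the 68.2 kcal/mol of electronic energy to distort partner A, the 7.0 kcal/mol of electronic energy to distort partner B and the electronic interaction energy of -59.5 kcal/mol between them add up to the barrier of 15.7 kcal/mol in electronic energy above the separated molecules at B3LYP-D3(BJ)/def2-SVP in the gas phase. For the height itself, with the saddle point and the minima on both sides kept as optimised at B3LYP-D3(BJ)/def2-SVP, the barrier in electronic energy above the separated molecules in the gas phase comes to 15.7 kcal/mol at B3LYP-D3(BJ)/def2-SVP, 25.5 kcal/mol at M06-2X/def2-TZVP and 24.8 kcal/mol at ωB97M-V/def2-TZVP. The blind forecast of 33.0 kcal/mol for the barrier in electronic energy above the separated molecules at ωB97M-V/def2-TZVP//B3LYP-D3(BJ)/def2-SVP in the gas phase came out 8.2 kcal/mol too high.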